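The azide `COC[N:8]=[N+:2]=[N-:5]` carries a methoxymethyl group on N8, one end of its chain of three nitrogens; the central N2 bears the formal plus charge, and the other end, N5, bears the formal minus charge and no group. The alkyne `FC(F)(F)OC[C:9]#[CH:7]` has a terminal triple bond between C9 and C7. C7 bears one hydrogen. C9 bears a methylene carbon, and that methylene carries the oxygen of a trifluoromethoxy group. The azide adds across the triple bond with both of its ends: N8-C9 forms at one end and N5-C7 forms at the other, and no bond breaks outright. C9-C7 gives up its triple bond and N8-N2 its double bond, and both stay as ring bonds. The product `COC[n:8]1[n:2][n:5][cH:7][c:9]1COC(F)(F)F` has a new five-membered ring. N8, N2, N5, C7 and C9 are its atoms; C9 now bears the methylene side chain and is bonded to N8, which bears the methoxymethyl group, and C7 bears the ring's one hydrogen and is bonded to N5.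

Of this reaction's class 52 reactions are computed by us and summarised on a card (the numbers of one class's reactions, counted together); each is, as drawn, a 1,3-dipolar cycloaddition of an azide to an alkyne; they all pair an azide with a terminal alkyne; for each the path counted is the one that bonds the substituted carbon of the alkyne to the substituted nitrogen of the azide. The card's members are told apart by the group on the azide's nitrogen and the group on the methylene carbon beside a terminal triple bond; no other drawn feature differs among them. Electronic energies throughout, at ωB97M-V/def2-TZVP//B3LYP-D3(BJ)/def2-SVP in the gas phase; barriers are measured from the separated molecules. Half of the card's barriers lie under 18.0 kcal/mol, half over it; the middle eight tenths reach from 16.4 kcal/mol to 19.3 kcal/mol. For a member left out, the estimate by the others' median lies 1.1 kcal/mol from its calculated barrier on the mean; it comes within two kcal/mol for 88% of the members. The card's estimate for this reaction, made without it, comes to 18.0 kcal/mol. The barrier that the calculation finds for this reaction is 16.7 kcal/mol. This reaction's barrier falls inside the span of eight of ten of the card's barriers. The estimate came out 1.3 kcal/mol too high, a miss about as large as the card's mean error of 1.1 kcal/mol. At the saddle point, N8-C9 measures 2.20 Å to 2.25 Å in eight of ten of the card's reactions, 2.23 Å by the card's estimate and 2.20 Å in the calculation; N5-C7 measures 2.10 Å to 2.16 Å in eight of ten of the card's reactions, 2.12 Å by the card's estimate and 2.13 Å in the calculation. N8-C9 is the longer of the two forming bonds in the card's estimate and in the calculation alike.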